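`Cc1ccc([C@@:8]2(C)[CH2:7][CH:1]=[N:4]2)cc1`

A: The bond to break is C7-C8, and no pair of separate atoms has to be joined. The step as drawn is `Cc1ccc([C@@:8]2(C)[CH2:7][CH:1]=[N:4]2)cc1>>Cc1ccc(/[C:8](C)=[N:4]\[CH:1]=[CH2:7])cc1`.

B: Read the left side for me.

A: The reactant holds a four-membered ring. It runs from C1 to N4 to C8 to C7 and back to C1. C1 and N4 share the double bond, C1 carries one hydrogen, and C7 is a methylene group. C8 carries a methyl group and a para-methylphenyl ring, and it has no hydrogen.

B: Now the right side.

A: The ring has opened into a chain, with C8, N4, C1 and C7 in a row. The methyl group and the aryl ring stay on C8, and C7 is a methylene end. Drawn that way, N4-C8 rises to a double bond, C7-C1 rises to a double bond and C1-N4 drops to a single bond.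

B: Give the step its name.

A: The step drawn here, read from left to right, is a four-electron ring opening of a 1-azetine.

B: Set the terms.

A: Barriers are counted from the minimum at the reactant end of the path; unless something else is named they are given in electronic energy, in the gas phase, at B3LYP-D3(BJ)/def2-SVP. For the bonds, by bond order is meant the Wiberg bond order in the IAO basis, by charge the IAO charge.

B: How long is C7-C8 on the climb, and what is its order there?

A: 24% into the stretch of the path in which the bonds change, the electronic energy at B3LYP-D3(BJ)/def2-SVP in the gas phase stands at 24.7 kcal/mol above the minimum at the reactant end of the path; C7-C8 is 1.96 Å long (bond order 0.78).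

B: Where does the transition state lie?

A: The transition state lies at 48% of the stretch of the path in which the bonds change.

B: How far has the bond change come at that saddle point?

A: Judged by how far the bond change has come at the transition state, 50% (under 40% early, over 60% late), the transition state is central; the per cent of the stretch says where it lies on the way, which is another measure. Along the path the bonds change in one stage.

B: How high is the barrier?

A: The calculation gives a barrier in electronic energy above the minimum at the reactant end of the path at B3LYP-D3(BJ)/def2-SVP in the gas phase that comes to 32.8 kcal/mol. Beside it stands a barrier in electronic energy above the minimum at the reactant end of the path at ωB97M-V/def2-TZVP//B3LYP-D3(BJ)/def2-SVP in the gas phase that comes to 37.3 kcal/mol.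

B: Take C7-C8 once more, at the close of the stretch in which the bonds change. How long is it there?

A: 99% into the stretch of the path in which the bonds change, the electronic energy at B3LYP-D3(BJ)/def2-SVP in the gas phase stands at 14.7 kcal/mol above the minimum at the reactant end of the path; C7-C8 is 2.58 Å long (bond order 0.10). The point at 99% of that stretch is not the path's end: its energy stands 23.0 kcal/mol above the minimum at the product end of the path. The calculation finds a reaction energy of -8.3 kcal/mol in electronic energy between the minima at the two ends of the path at B3LYP-D3(BJ)/def2-SVP in the gas phase.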